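Which bonds have to be made and broken, by their atom labels, in `[H]/N=[CH:2]\[C:3](=C)C.N[NH:1]O>>C=[CH:3]C.[H]/N=[CH:2]\[N:1](N)O`, and how does the barrier of this step stand within its class at two kinds of calculation? The class of this step gathers steps that start from two molecules, drawn from a public data set and recomputed alike, in each of which, as here, a carbon-hydrogen bond forms, a carbon-nitrogen bond forms, a carbon-carbon bond breaks and a hydrogen-nitrogen bond breaks. Of a structure only the changing bonds, and which of them have an atom in common, decide on membership; 10 non-hydrogen atoms is the largest member's size.

The bonds to be made are C3-H1 and C2-N1; the bonds to be broken are N1-H1 and C3-C2. The molecule `[H]/N=[CH:2]\[C:3](=C)C` is an open chain. Its C2 is an imine carbon, double-bonded to a nitrogen that carries one hydrogen, and it bears a hydrogen of its own. Its C3 is an alkene carbon that carries a methylene end by a double bond and a methyl group, and a single bond joins it to C2. The partner `N[NH:1]O` is a chain of three non-hydrogen atoms with N1 in the middle: N1 carries an amino group, a hydroxy group and H1. H1 passes from N1 to C3, and N1 takes the place of C3 on C2. At the saddle point the reacting atoms C2, C3, N1 and H1 form a ring of four atoms. The products are `C=[CH:3]C`, in which C3 now bears the former H1, and `[H]/N=[CH:2]\[N:1](N)O`, in which C2 now bears N1 with its amino and hydroxy groups.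

Barriers from the separated molecules, in electronic energy, in the gas phase, on geometries optimised at B3LYP-D3(BJ)/def2-SVP. +8.3 kcal/mol: by so much this step's barrier moves from B3LYP-D3(BJ)/def2-SVP, 74.1 kcal/mol, to ωB97M-V/def2-TZVP, 82.4 kcal/mol. Among the 90 steps of its class computed alike the median move is +7.3 kcal/mol; between +3.6 kcal/mol and +8.7 kcal/mol lie eight of ten: this step lies inside that span. Take the barrier at B3LYP-D3(BJ)/def2-SVP of a next step computed alike and add the median of its class; the barrier at ωB97M-V/def2-TZVP should lie within 3.7 kcal/mol of that: of the steps counted, eight of ten or more bear that out. Taken as it is, this step's barrier at B3LYP-D3(BJ)/def2-SVP misses the one at ωB97M-V/def2-TZVP by 8.3 kcal/mol; with the median added it reads 81.4 kcal/mol and misses by 1.0 kcal/mol: within the allowance. The 90 steps counted include this step.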